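The forecaster thought at once of a carboxyl group hopping from one carbon to another across a short three-carbon span. Let me show you what it was looking at. The reactant is `C/[CH:3]=[C:1](/C)[C:2](=O)[C:4](=O)O` and the product is `C[C@@H:3]([C:4](=O)O)[C:1](C)=[C:2]=O`. Read the labels with me. In the reactant the carboxyl carbon C4 is bonded to the ketone carbon C2, and C2 is bonded to C1, which has a double bond to C3. In the product C4 is bonded to C3. What has to change between the two drawings? C4-C3 forms, and C4-C2 breaks. C1-C3 drops to a single bond, and C2-C1 rises to a double bond. The four reacting atoms make a ring of four at the transition state.

How did the reasoning go from there? The forecaster reasoned that a thermal shift of this kind would have no favourable orbital arrangement. It reasoned that the bond to C2 would therefore have to loosen in an almost homolytic manner, while only partial bonding to C3 would develop. The forecaster thought that the carbonyl of the migrating group could stabilise such a bridging arrangement somewhat, and that the emerging ketene fragment could help as well. Neither effect was expected to count for much, so the forecaster expected the barrier to be high. On geometry, the forecaster pictured both partial bonds as long, with the bridging carbon roughly symmetric over the two carbons that it spans. The forecaster concluded that the transition state would be central. It expected the breaking bond to be stretched and the forming bond to be slightly longer than that.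

Now to the calculation, geometry to begin with. The saddle point shows C4-C3 at 2.20 Å and C4-C2 at 2.05 Å at the transition state. How much bonding is there at those distances? A word on terms: by bond order is meant the Wiberg bond order in the IAO basis, by charge the IAO charge, at B3LYP-D3(BJ)/def2-SVP on the data set's geometries. The calculation gives C4-C3 with a bond order of 0.33 at the transition state and C4-C2 with a bond order of 0.37. The two bonds of the carbon backbone come out as C2-C1 with a bond order of 1.41 and C1-C3 with a bond order of 1.27. On how far the pair of partial bonds has changed: the two forming and breaking bonds have made 47% of their change in bond order on average. The calculation also gives a synchronicity of 0.74 at the transition state.

How high is the saddle point? You need the convention for that: what follows is electronic energy at B3LYP-D3/TZVP in the gas phase wherever nothing else is named, with each barrier counted from the reactant as the data set optimised it on its own. The RGD1 data set reports no path followed from this saddle point at a DFT level; it assigned the saddle point to this reaction with a trained classifier; the energies, at B3LYP-D3/TZVP, are the set's own, and the bond orders and charges are ours, at B3LYP-D3(BJ)/def2-SVP on the set's geometries. The calculation gives a barrier of 70.9 kcal/mol in electronic energy at B3LYP-D3/TZVP in the gas phase (above the reactant as the data set optimised it on its own). Between the two sides it gives a -1.5 kcal/mol reaction energy in electronic energy at B3LYP-D3/TZVP in the gas phase (between the molecules of the two sides, each as the data set optimised it on its own). For the way back it gives a reverse barrier of 72.4 kcal/mol in electronic energy at B3LYP-D3/TZVP in the gas phase (above the product as the data set optimised it on its own).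

Now you can go through the items one by one. On the forming bond: the blind forecast of 2.12 Å for C4-C3 at the transition state was 0.08 Å too short, which counts as a hit. On the breaking bond: the forecast of 2.05 Å for C4-C2 was exactly right, which counts as a hit. On the position of the transition state: the blind forecast that the transition state would be central holds: this is a central transition state. On the height: the blind forecast of 52.0 kcal/mol for the barrier in electronic energy at B3LYP-D3/TZVP in the gas phase (above the reactant as the data set optimised it on its own) was 18.9 kcal/mol too low.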